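The exam question: which bonds change in `C[C:3](=[O:8])[N-:1][N+:6]#[C:2]c1ccc([N+](=O)[O-])cc1>>C[c:3]1[o:8][c:2](-c2ccc([N+](=O)[O-])cc2)[n:6][n:1]1`, what barrier does the step have, and what is to be allowed for on a next step of its class? As drawn, from left to right, this step is a ring closure of an N-acyl nitrile imine to a 1,3,4-oxadiazole.

C2-O8 has to be made; it is the one new bond, and no bond has to be broken outright. Three existing bonds change their order. C3-O8 drops to a single bond. N1-C3 rises to a double bond. C2-N6 is a triple bond in the reactant and a ring bond in the product.

The reactant is an open chain with a negative formal charge on N1 and a positive one on N6, which are bonded to each other. N1 also bears the acyl carbon C3. C3 bears a methyl group and the carbonyl oxygen O8. N6 is triply bonded to C2, and C2 bears a phenyl ring with a nitro group para to that link. The nitro group carries its own pair of formal charges, and the molecule as a whole is neutral. O8 and C2 stand at the two ends of the five-atom chain O8, C3, N1, N6, C2, so joining them closes a ring.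

The product is that five-membered ring, with O8 between C2 and C3 and with N1 and N6 side by side. The formal charges on N1 and N6 are gone. C3 keeps its methyl group, and C2 keeps its nitrophenyl group.

Geometries from B3LYP-D3(BJ)/def2-SVP; on them electronic energies in the gas phase, barriers from the reactant at its lowest located minimum. At B3LYP-D3(BJ)/def2-SVP this step's barrier is 5.8 kcal/mol, at ωB97M-V/def2-TZVP 4.3 kcal/mol: a move by -1.5 kcal/mol. Its class, 44 steps computed alike, has a median of -1.4 kcal/mol for that change, with eight of ten from -2.2 kcal/mol to -1.3 kcal/mol: this step lies inside that span. For a next step of this class computed alike: add the class's median to the barrier at B3LYP-D3(BJ)/def2-SVP and allow for 0.8 kcal/mol: so near the sum came to the barrier at ωB97M-V/def2-TZVP in eight of ten or more of these steps. Tried on this step: 4.4 kcal/mol expected, 4.3 kcal/mol found at ωB97M-V/def2-TZVP: off by 0.1 kcal/mol, inside the allowance.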